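In `Clc1cccc([C:10]([CH:8]=[C:7]=[O:9])=[O:5])c1.CO[C:6]#[CH:1]>>CO[c:6]1[o:5][c:10](-c2cccc(Cl)c2)[cH:8][c:7](=[O:9])[cH:1]1`, the bonds to be made are O5-C6 and C7-C1, and no bond breaks outright: every other change is one of bond order.

As drawn, from left to right, this step is a [4+2] cycloaddition of an alpha-oxoketene with an alkyne to a 4H-pyran-4-one.

What does the first molecule bring? Its reacting part is a chain of four atoms, O5, C10, C8 and C7. O5 is a ketone oxygen, double-bonded to C10. C10 also carries a phenyl ring with chlorine in the meta position and is joined to C8, which bears one hydrogen. C8 is double-bonded to C7, and C7 is double-bonded to O9, which makes up the ketene end. The two ends of the chain are O5 and C7.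

What does the second molecule bring? It brings two atoms, C6 and C1, joined by a triple bond. C6 bears a methoxy group and C1 bears a hydrogen.

Which end goes to which carbon? O5 joins C6, the carbon with the methoxy group, and C7 joins C1, the carbon with the hydrogen.

What becomes of the bonds already present? C10-C8 rises to a double bond. O5-C10 drops to a single bond, and so does C8-C7. C6-C1 drops from a triple to a double bond. O9 is drawn double-bonded to C7 on both sides.

What is new in the product? A six-membered ring now runs through O5, C6, C1, C7, C8 and C10, with O5 as its ring oxygen. C6 now bears that oxygen beside its methoxy group.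

Geometries from B3LYP-D3(BJ)/def2-SVP; on them electronic energies in the gas phase, barriers from the separated molecules.

This step's barrier reads 9.8 kcal/mol at M06-2X/def2-TZVP and 9.5 kcal/mol at ωB97M-V/def2-TZVP, a move by -0.3 kcal/mol.

Among the 47 steps of its class computed alike the median move is -0.8 kcal/mol; between -1.6 kcal/mol and -0.2 kcal/mol lie eight of ten: this step lies inside that span.

In eight of ten or more of these steps the class's median, added to the barrier at M06-2X/def2-TZVP, gave the barrier at ωB97M-V/def2-TZVP to within 0.8 kcal/mol: on a next step of the class computed alike allow for that much.

Held against this step: the sum, 9.0 kcal/mol, lies 0.5 kcal/mol from the barrier at ωB97M-V/def2-TZVP, 9.5 kcal/mol: inside the allowance.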